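`O(C(c1cc(c[n:2]c1)OCC#Cc1nc(C)ccc1)=O)C.[CH3:8][Br:3]`

N2-C8 and C8-Br3 are my two bonds in `O(C(c1cc(c[n:2]c1)OCC#Cc1nc(C)ccc1)=O)C.[CH3:8][Br:3]>>O(C)C(=O)c1cc(OCC#Cc2nc(ccc2)C)c[n+:2](c1)[CH3:8].[Br-:3]`. N2-C8 forms. C8-Br3 breaks. The change drawn is a halide displacement at carbon by a pyridine-type ring nitrogen. Now I read the neighbours. The substrate carries a six-membered ring with one nitrogen. N2 is that nitrogen. Both of its ring neighbours bear hydrogen. Next to those two carbons stand the carbons with the ester group and the ether oxygen. A second ring nitrogen lies at the other end of the ether chain, and the drawn step leaves it alone. C8 bears three hydrogens and Br3. The left side is neutral. The right side holds a cation and a bromide anion. So the step makes two charged species out of two neutral ones.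

I want reference lengths. N2 and C8 stand in separate molecules on the left, so that bond has its length only on the right. The reactant has C8-Br3 measuring 1.94 Å at the reactant end of the path. The product has N2-C8 of length 1.47 Å at the path's product end. Now I go to the saddle point. How long are the two bonds there? The computed structure shows N2-C8 measuring 1.91 Å and C8-Br3 at 2.49 Å at the transition state. For the next numbers, the charges and the Wiberg bond orders stem from GFN2-xTB. How far has each bond changed? I get N2-C8 with a bond order of 0.40 in the transition structure and C8-Br3 with a bond order of 0.53. Which partner gives electrons? I find that the substrate has given up charge at the transition state, and the bromomethane has taken up charge at the saddle point. One question remains: how high is this step? For the height, the scale is gas-phase free energy (1 atm, 298 K, Grimme's treatment of low modes), from the isolated molecules, except where stated. The origin of both geometries and energies is a neural network potential named OrbMol v2. My answer for this step is a 35.5 kcal/mol barrier. One starting conformer stands behind the barrier. The potential was built to copy ωB97M-V with def2-TZVPD.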